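At the reactant end of the path, before any bond has started to change, there are still two molecules: `C[Si](C)(C)[N:2]=[N+:5]=[N-:4]` and `OC[C:7]#[CH:6]`. At the product end there is one, `C[Si](C)(C)[n:2]1[n:5][n:4][c:7](CO)[cH:6]1`. The step drawn here, read from left to right, is a 1,3-dipolar cycloaddition of an azide to an alkyne.

The azide is a chain of three nitrogen atoms, N2, N5 and N4. N2 is bonded to the silicon atom of a trimethylsilyl group, and it is drawn with a double bond to N5. N5 is the central atom of the chain and bears a formal positive charge. It is also double-bonded to N4, the terminal atom, which bears a formal negative charge and carries no substituent. The two formal charges cancel, and the azide is neutral overall. In the alkyne, C6 and C7 share a carbon-carbon triple bond. C6 is the terminal carbon and carries one hydrogen. C7 is the internal carbon and carries a hydroxymethyl group, so a methylene carbon stands between C7 and the hydroxyl oxygen.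

Two bonds form in this step, each joining an end of the nitrogen chain to a carbon of the alkyne. N2-C6 forms between the nitrogen that bears silicon and the carbon that bears hydrogen. N4-C7 forms between the unsubstituted terminal nitrogen and the carbon that bears the hydroxymethyl group. No bond breaks as drawn: N2-N5, N5-N4 and C6-C7 all remain between the same atoms, and the order of each goes down. At the saddle point the five reacting atoms form a ring of five atoms. The product has a ring of five atoms as well, running from N2 through N5, N4 and C7 to C6, and C6 is bonded back to N2. The trimethylsilyl group stays on N2, the hydroxymethyl group stays on C7, and the hydrogen stays on C6. N5 and N4 carry no substituent, and the product is drawn with no formal charges.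

How far a bond has come means the share that it has made of its change in Wiberg bond order between the path's two ends; energies are electronic, at B3LYP-D3(BJ)/def2-SVP, in the gas phase, counted from the complex of the two partners. The step has a barrier of 24.8 kcal/mol and a reaction energy of -58.7 kcal/mol. At the saddle point N2-C6 measures 2.13 Å (bond order 0.32) and N4-C7 measures 2.19 Å (bond order 0.30). The 145 steps of its class, computed alike, have a median of 22% for how far the two forming bonds have come at the saddle point, and eight of ten lie between 21% and 24%; here it is 24% on the mean: this step lies at the upper edge of that span, within a point of its end. Of these steps the half with a reaction energy of -66.6 kcal/mol or under has its saddle points at a median of 21%, the other half at 22%: within a point of each other: in this class the two halves do not part; this step is of the less downhill half. Its class beside two others computed alike, in the order of their median reaction energies; each gives that median and the median of how far the bonds have come at the saddle points: this step's own class, 145 steps: -66.6 kcal/mol, 22%; 43 steps of the kind a retro-Diels-Alder loss of an alkene from a bicyclooctadiene to an arene: -10.3 kcal/mol, 50%; 128 steps of the kind a loss of dihydrogen from a five-membered ring (a 1,4-elimination across the ring): +10.1 kcal/mol, 47%. In this step's class the bonds have come within 2 points of the class's median in eight of ten or more of the steps: so much to allow for on a next step of the class.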